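In which of its two orientations does `C#CCl` add to `CC(=O)c1cccc(C#[N+][S-])c1`, and how do the two transition states compare?

Both paths start from the same two molecules, `CC(=O)c1cccc([C:4]#[N+:3][S-:1])c1` and `Cl[C:9]#[CH:5]`. One carries an aryl ring with an acetyl group, and on that ring stands the chain C4, N3, S1, drawn with a triple bond between C4 and N3, a positive formal charge on N3 and a negative one on S1. The other is an alkyne with two different ends: C9 bears chlorine and C5 bears hydrogen. C4 and S1 are the ends of the chain, and each must bond to one alkyne carbon. The paths differ in which alkyne carbon goes to which end of the chain.

On the substituted carbon at sulfur path, C4-C5 and S1-C9 form in the same step: `CC(=O)c1cccc([C:4]#[N+:3][S-:1])c1.Cl[C:9]#[CH:5]>>CC(=O)c1cccc(-[c:4]2[n:3][s:1][c:9](Cl)[cH:5]2)c1`. On the substituted carbon at carbon path, C4-C9 and S1-C5 form in the same step: `CC(=O)c1cccc([C:4]#[N+:3][S-:1])c1.Cl[C:9]#[CH:5]>>CC(=O)c1cccc(-[c:4]2[n:3][s:1][cH:5][c:9]2Cl)c1`. Each path closes a five-membered ring with sulfur and nitrogen side by side. In `CC(=O)c1cccc(-c2cc(Cl)sn2)c1` the chlorine stands on the ring carbon bonded to sulfur, and in `CC(=O)c1cccc(-c2nscc2Cl)c1` it stands on the ring carbon bonded to the aryl-bearing carbon.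

Three questions stand open. How far have the new bonds come at each transition state? How high is each barrier? What separates the two transition states?

The charges are IAO charges and the bond orders are of Wiberg's kind, in the IAO basis, at B3LYP-D3(BJ)/def2-SVP. Take the path that places C9 on sulfur: C4-C5 stands at 18% of its change in bond order at the transition state of the substituted carbon at sulfur path, and S1-C9 stands at 17% of its change in bond order. The path that places C9 on C4 reaches its saddle point with the other pair of bonds: C4-C9 stands at 17% of its change in bond order at the transition state of the substituted carbon at carbon path, and S1-C5 stands at 20% of its change in bond order.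

With both saddle points in hand, the next question is their height. Barriers are counted from the separated molecules; unless something else is named they are given in electronic energy, in the gas phase, at ωB97M-V/def2-TZVP//B3LYP-D3(BJ)/def2-SVP. Set side by side in the calculation, the barrier in electronic energy above the separated molecules at ωB97M-V/def2-TZVP//B3LYP-D3(BJ)/def2-SVP in the gas phase on the substituted carbon at sulfur path, 12.3 kcal/mol, and that on the substituted carbon at carbon path, 11.8 kcal/mol, are about the same. As a single gap, the barrier in electronic energy above the separated molecules at ωB97M-V/def2-TZVP//B3LYP-D3(BJ)/def2-SVP in the gas phase of the substituted carbon at carbon path and that of the substituted carbon at sulfur path lie 0.5 kcal/mol apart, which counts as about the same. As for the verdict, the substituted carbon at carbon path and the substituted carbon at sulfur path lie too close to name a winner.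

The two ring products come next: how do their reaction energies compare? The reaction energy in electronic energy between the separate, relaxed molecules of the two sides at ωB97M-V/def2-TZVP//B3LYP-D3(BJ)/def2-SVP in the gas phase on the substituted carbon at sulfur path, -91.8 kcal/mol, and that on the substituted carbon at carbon path, -91.6 kcal/mol, are about the same.

What, then, separates the transition states? Start with their position on the path: the transition state is early in both paths. Within each transition state, do the two new bonds keep pace? C4-C5 and S1-C9 are about equally far along at the transition state of the substituted carbon at sulfur path, and at the transition state of the substituted carbon at carbon path, S1-C5 and C4-C9 are about equally far along.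

Now the charges. The two paths are about the same in the charge on C4 and the charge on S1, all at the transition state. The alkyne carbons remain. Here the calculation places -0.26 e on C5 at the transition state of the substituted carbon at sulfur path and -0.10 e on C9. The second orientation carries -0.16 e on C9 at the transition state of the substituted carbon at carbon path and -0.21 e on C5.

One further pair of barriers remains: the barrier in electronic energy above the separated molecules at B3LYP-D3(BJ)/def2-SVP in the gas phase on the substituted carbon at sulfur path, 8.4 kcal/mol, and that on the substituted carbon at carbon path, 7.7 kcal/mol, are about the same.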